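Between the two sides of `CC(=O)c1ccc([N+:4](=[CH2:6])[C-:1](C#N)[C:8](C)=[O:5])cc1>>CC(=O)c1ccc([N:4]2[CH2:6][O:5][C:8](C)=[C:1]2C#N)cc1`, one bond has to be made: C6-O5, which joins the methylene carbon to the carbonyl oxygen. No bond breaks outright. N4-C6 drops to a single bond, C8-O5 drops to a single bond, and C1-C8 rises to a double bond. The formal charges on N4 and C1 are gone on the right-hand side. C1 keeps its cyano group, C8 its methyl group and N4 its aryl ring. The product carries a five-membered ring. The step drawn here, read from left to right, is a ring closure of an acyl azomethine ylide to a 4-oxazoline.

How high is the barrier of this step? And what becomes of that number when the kind of energy, the level or the medium is exchanged? The setting, unless another is named: electronic energy, ωB97M-V/def2-TZVP//B3LYP-D3(BJ)/def2-SVP, the gas phase, with a barrier measured from the reactant at its lowest located minimum. The calculation gives a barrier of 4.6 kcal/mol at ωB97M-V/def2-TZVP//B3LYP-D3(BJ)/def2-SVP in the gas phase, in electronic energy, above the reactant at its lowest located minimum.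

Zero-point energy is the vibrational energy that a molecule retains at its lowest vibrational level. With this term the step has a barrier of 4.9 kcal/mol at ωB97M-V/def2-TZVP//B3LYP-D3(BJ)/def2-SVP in the gas phase, in electronic energy with zero-point energy, above the reactant at its lowest located minimum. In enthalpy it has a barrier of 4.3 kcal/mol at ωB97M-V/def2-TZVP//B3LYP-D3(BJ)/def2-SVP in the gas phase, in enthalpy, above the reactant at its lowest located minimum. Free energy brings a barrier of 6.1 kcal/mol at ωB97M-V/def2-TZVP//B3LYP-D3(BJ)/def2-SVP in the gas phase, in free energy (harmonic, 1 atm), above the reactant at its lowest located minimum. On the other standard state the step has a barrier of 6.1 kcal/mol at ωB97M-V/def2-TZVP//B3LYP-D3(BJ)/def2-SVP in the gas phase, in free energy (harmonic, 1 M), above the reactant at its lowest located minimum. The treatment of low modes brings a barrier of 5.5 kcal/mol at ωB97M-V/def2-TZVP//B3LYP-D3(BJ)/def2-SVP in the gas phase, in free energy (low modes after Grimme, 1 atm), above the reactant at its lowest located minimum. Its companion on the other standard state is a barrier of 5.5 kcal/mol at ωB97M-V/def2-TZVP//B3LYP-D3(BJ)/def2-SVP in the gas phase, in free energy (low modes after Grimme, 1 M), above the reactant at its lowest located minimum. The level of the geometries offers the same comparison. At B3LYP-D3(BJ)/def2-SVP in the gas phase, free energy (harmonic, 1 atm) in place of electronic energy raises the barrier, counted from the reactant at its lowest located minimum, by 1.5 kcal/mol. At B3LYP-D3(BJ)/def2-SVP in the gas phase, free energy (low modes after Grimme, 1 atm) in place of electronic energy moves the barrier, counted from the reactant at its lowest located minimum, by 0.9 kcal/mol: the two values count as about the same.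

What happens to the barrier on the same structures at other levels? Keeping the structures of the saddle point and of the minima on both sides as B3LYP-D3(BJ)/def2-SVP gave them, the barrier in electronic energy above the reactant at its lowest located minimum in the gas phase is 5.5 kcal/mol at B3LYP-D3(BJ)/def2-SVP, 5.4 kcal/mol at B3LYP-D3(BJ)/def2-TZVP, 6.3 kcal/mol at M06-2X/6-31G(d), 4.3 kcal/mol at PBE0-D3(BJ)/def2-SVP and 4.6 kcal/mol at ωB97M-V/def2-TZVP. Changing the basis set alone, with B3LYP-D3(BJ)/def2-SVP as the reference, B3LYP-D3(BJ)/def2-TZVP//B3LYP-D3(BJ)/def2-SVP moves the barrier, counted from the reactant at its lowest located minimum, by no more than 0.1 kcal/mol, in electronic energy in the gas phase: the two values count as about the same. Changing functional and basis set at once, with B3LYP-D3(BJ)/def2-SVP as the reference, M06-2X/6-31G(d)//B3LYP-D3(BJ)/def2-SVP moves the barrier, counted from the reactant at its lowest located minimum, by no more than 0.8 kcal/mol, in electronic energy in the gas phase: the two values count as about the same. Changing the functional alone, with B3LYP-D3(BJ)/def2-SVP as the reference, PBE0-D3(BJ)/def2-SVP//B3LYP-D3(BJ)/def2-SVP gives a barrier, counted from the reactant at its lowest located minimum, that is 1.2 kcal/mol lower, in electronic energy in the gas phase.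

How far does a continuum medium move the barrier? For the first medium and its first model, the barrier, counted from the reactant at its lowest located minimum, moves by 0.0 kcal/mol on the way from the gas phase into a conductor-like polarizable continuum model of acetonitrile, at B3LYP-D3(BJ)/def2-SVP, in electronic energy: the two values count as about the same. For its companion model, the barrier, counted from the reactant at its lowest located minimum, moves by 0.6 kcal/mol on the way from the gas phase into the SMD (solvation model based on density) continuum model of acetonitrile, at B3LYP-D3(BJ)/def2-SVP, in electronic energy: the two values count as about the same. The second solvent is treated in the same two ways. With the first model, the barrier, counted from the reactant at its lowest located minimum, moves by 0.0 kcal/mol on the way from the gas phase into a conductor-like polarizable continuum model of toluene, at B3LYP-D3(BJ)/def2-SVP, in electronic energy: the two values count as about the same. With the other, the barrier, counted from the reactant at its lowest located minimum, moves by 0.4 kcal/mol on the way from the gas phase into the SMD (solvation model based on density) continuum model of toluene, at B3LYP-D3(BJ)/def2-SVP, in electronic energy: the two values count as about the same.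

The step shows a -10.8 kcal/mol reaction energy at B3LYP-D3(BJ)/def2-SVP in the gas phase, in electronic energy, between the minima at the two ends of the path. It ends with a -13.2 kcal/mol reaction energy at ωB97M-V/def2-TZVP//B3LYP-D3(BJ)/def2-SVP in the gas phase, in electronic energy, between the minima at the two ends of the path.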